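Note to self, start with the drawing, `C[C:6](=[CH2:5])[CH-:7][N+:1](c1ccccc1)=[CH2:2]>>C[C:6]1=[CH:7][N:1](c2ccccc2)[CH2:2][CH2:5]1`: the phenyl group sits on N1, right next to the methylene end C2, and the methyl group sits on C6, right next to the other methylene end C5. The step drawn here, read from left to right, is a 1,5-electrocyclisation of a C-vinyl azomethine ylide. The reactant is an open chain of five atoms, running C5, C6, C7, N1, C2, with the phenyl and methyl groups as its only branches. As drawn, C5 is double-bonded to C6, and C2 is double-bonded to N1, which bears the formal plus charge. C7 stands between C6 and N1, carries one hydrogen and bears the formal minus charge. One new bond is needed: C2-C5 forms, joining the two methylene ends. C6-C5 drops to a single bond. N1-C2 drops to a single bond. C7-C6 rises to a double bond. What is new in the product is a neutral five-membered ring with one nitrogen, and N1 now has three single bonds and no formal charge. Both barriers are electronic energies in the gas phase, counted from the reactant at its lowest located minimum, on geometries from B3LYP-D3(BJ)/def2-SVP. This step's barrier reads 9.3 kcal/mol at M06-2X/def2-TZVP and 8.3 kcal/mol at ωB97M-V/def2-TZVP, a move by -1.0 kcal/mol. The class's own record, 102 steps computed alike: a median move of -1.6 kcal/mol, eight of ten from -2.4 kcal/mol to -1.2 kcal/mol: this step lies over the upper end of that span. In eight of ten or more of these steps the class's median, added to the barrier at M06-2X/def2-TZVP, gave the barrier at ωB97M-V/def2-TZVP to within 0.8 kcal/mol: on a next step of the class computed alike allow for that much. With nothing added this step's barriers at M06-2X/def2-TZVP and at ωB97M-V/def2-TZVP lie 1.0 kcal/mol apart; once the median is added the distance is 0.6 kcal/mol (the sum: 7.7 kcal/mol): within the allowance; the allowance is the greater distance from the median to an end of the span, so a step past the end nearer the median may still lie within it. This step does not belong to the 102 steps counted.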